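`c1coc([C@@H:1]2[CH:3]=[CH:5][S:9]2)n1`

One group is swapped, and that is the whole difference between the two molecules in front of you: the substituent on C1 is oxazol-2-yl in one and 4-fluorophenyl in the other. Here is the oxazol-2-yl member as a reaction, with the reacting atoms labelled: `c1coc([C@@H:1]2[CH:3]=[CH:5][S:9]2)n1>>c1coc(/[CH:1]=[CH:3]/[CH:5]=[S:9])n1`. And here is the 4-fluorophenyl member: `Fc1ccc([C@H:1]2[CH:3]=[CH:5][S:9]2)cc1>>Fc1ccc(/[CH:1]=[CH:3]/[CH:5]=[S:9])cc1`. Look at both drawings side by side. The ring atoms carry the same labels in each, and the same bonds change; only the group on C1 differs.

Now read the left-hand side. The ring has four members: C1, C3, C5 and S9, with a double bond between C3 and C5. What happens to it? S9-C1 breaks, so the ring opens. C5-C3 drops to a single bond, C3-C1 rises to a double bond, and S9-C5 rises to a double bond. You end with an open chain that has a carbon-sulfur double bond at one end and the swapped group at the other.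

Where does the swapped group sit, then? On C1, at one end of the breaking bond. That leaves you with three open questions. Does the group change the height of the barrier? Does it change the breaking bond at the saddle point? Does it change where the step ends?

Take the height. Now the energies: the setting, unless another is named: electronic energy, ωB97M-V/def2-TZVP//B3LYP-D3(BJ)/def2-SVP, the gas phase, with a barrier measured from the reactant at its lowest located minimum. Put the two members side by side, and from the 4-fluorophenyl member to the oxazol-2-yl member the barrier in electronic energy above the reactant at its lowest located minimum at ωB97M-V/def2-TZVP//B3LYP-D3(BJ)/def2-SVP in the gas phase goes up by 2.5 kcal/mol, from 21.6 kcal/mol to 24.1 kcal/mol.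

What do the two saddle points look like? You need one convention for talking about bonds: bond orders are Wiberg bond orders in the IAO basis, at B3LYP-D3(BJ)/def2-SVP. Where does each saddle point lie on its path? The transition state is central in both members. Start now at the atom that carries the swapped group. How long is S9-C1 at the saddle point of each member? S9-C1 at the transition state of the 4-fluorophenyl member, 2.49 Å, and that bond at the transition state of the oxazol-2-yl member, 2.46 Å, are about the same.

And where does the step end? The open chain is the end point for each member, and the reaction energy in electronic energy between the reactant and the product, each at its lowest located minimum at ωB97M-V/def2-TZVP//B3LYP-D3(BJ)/def2-SVP in the gas phase for the 4-fluorophenyl member, -7.1 kcal/mol, and that for the oxazol-2-yl member, -7.7 kcal/mol, are about the same.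

One thing remains for you to judge: how far does the effect on the barrier hang on the method? Hold the earlier pair of barriers next to this one: the barrier in electronic energy above the reactant at its lowest located minimum at B3LYP-D3(BJ)/def2-SVP in the gas phase for the 4-fluorophenyl member, 14.0 kcal/mol, is lower than that for the oxazol-2-yl member, 15.3 kcal/mol.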